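The bonds at stake in `Cc1ccc([C:9]2=[CH:4][CH2:2][C:7](=[O:1])[CH2:6]2)cc1>>Cc1ccc([C:9]([CH:4]=[CH2:2])=[CH2:6])cc1.[C-:7]#[O+:1]` are C2-C7, C6-C7, C2-C4, C9-C6, C7-O1 and C4-C9. The step drawn here, read from left to right, is a cheletropic loss of carbon monoxide from a cyclic ketone to a diene.

Start with the ketone, `Cc1ccc([C:9]2=[CH:4][CH2:2][C:7](=[O:1])[CH2:6]2)cc1`. Its ring has five atoms, read round as C9, C4, C2, C7, C6 and back to C9. C7 is the carbonyl carbon: O1 is double-bonded to it, and it has a ring carbon on each side, C2 and C6, both methylene groups. The ring's one double bond is C4-C9, drawn between C4, which carries one hydrogen, and C9, which carries none. C9 bears the aryl group, a benzene ring with a methyl group para to the point of attachment. That aryl group is the ring's only substituent. Note for later: the two methylene groups differ by their other neighbour, C4 for C2 and C9 for C6.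

Now the changes. Two bonds break, C2-C7 and C6-C7, and both are at C7. That takes C7 out of the ring with O1 still attached. C7-O1 rises to a triple bond, and the small fragment is carbon monoxide, `[C-:7]#[O+:1]`, drawn with a negative charge on C7 and a positive charge on O1. No pair of atoms that stood apart in the ketone ends up bonded. Every remaining change is a change of order along the chain C2, C4, C9, C6. C2-C4 rises to a double bond. C9-C6 rises to a double bond. C4-C9 drops to a single bond. The other product is the open-chain diene `[CH2:2]=[CH:4][C:9](=[CH2:6])c1ccc(C)cc1`: C2 and C6 are now terminal methylene ends, and the aryl group sits on C9, an inner carbon of the diene.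

Counted from the reactant at its lowest located minimum; in this class one molecule passes through the saddle point; all at B3LYP-D3(BJ)/def2-SVP, geometries and harmonic frequencies too, as an ideal gas at 298.15 K and 1 atm. Added here are the changes in zero-point energy and thermal enthalpy and the entropy term, which is minus the temperature times the change in entropy. This reaction's barrier: 54.6 kcal/mol in electronic energy, 51.8 kcal/mol in free energy; the correction is -2.8 kcal/mol. By itself the entropy term is -0.7 kcal/mol: on one molecule's way to the saddle point, translation and nearly all rotation stay as they were. Four in five of 383 counted reactions of the class show a correction from -3.6 kcal/mol to -2.4 kcal/mol, median -3.0 kcal/mol; here it lies inside that range. What to try on a further reaction of the class: take off 3.0 kcal/mol, allow a margin of 0.6 kcal/mol; at least four cases in five stayed inside that. Here: 51.6 kcal/mol with the median correction, 51.8 kcal/mol by the calculation: 0.2 kcal/mol apart, inside the margin.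

How often such an estimate holds was counted on some computed cases of the class; for further cases it may hold less often.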